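Which bonds change, and between which atoms, in the step `FC(F)c1cc[n:7][c:9]([N:6]=[N+:1]=[N-:2])c1>>FC(F)c1cc[n:7]2[n:2][n:1][n:6][c:9]2c1`?

As drawn, from left to right, this step is an azide-tetrazole ring closure.

The bond to be made is N7-N2, and the drawing has no bond to break. C9-N6, a single bond in the reactant, gains double-bond character in the product. The reactant is a pyridine with two substituents. The azide chain runs from C9 through N6 and N1 to the terminal atom N2, with a formal positive charge on N1 and a formal negative charge on N2. C9 is the ring carbon directly bonded to the ring nitrogen N7. N7 has two ring neighbours and carries no substituent in the reactant, and in the product it is bonded to three atoms. The difluoromethyl group stands on the ring carbon opposite N7. The product carries no formal charges as drawn. It is a fused bicycle: a five-membered ring of N7, N2, N1, N6 and C9, with four nitrogens and one carbon, shares N7 and C9 with the six-membered ring.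

The zero of every barrier is the reactant at its lowest located minimum; nothing was optimised in a solvent model: the gas-phase geometries are kept, and the energy in such a model is computed on them as they are; one level serves throughout, B3LYP-D3(BJ)/def2-SVP, and the energies are electronic. From the gas phase to a conductor-like polarizable continuum model of toluene this step's barrier goes from 21.3 kcal/mol to 20.4 kcal/mol: a change of -0.9 kcal/mol. Taking the 414 counted steps of the class together, the barrier shifts by a median of -0.6 kcal/mol, in eight of ten steps by -0.9 kcal/mol to -0.2 kcal/mol; this step belongs to those counted and lies at the lower edge of that span. As for a further step of this class, the class's rule gives that step's barrier in the conductor-like model of toluene as the one in the gas phase less 0.6 kcal/mol; the margin that goes with the estimate is 0.4 kcal/mol (so far does the span reach from its median); no error of a continuum model is in that margin, only the spread of the shift; with 0.4 kcal/mol of margin on 0.6 kcal/mol, eight cases of ten share the sign of the shift, while its size runs from -0.9 kcal/mol to -0.2 kcal/mol. Carried out on this step, the rule gives 21.3 kcal/mol less 0.6 kcal/mol, that is 20.7 kcal/mol; the barrier computed in the conductor-like model of toluene is 20.4 kcal/mol, so that 0.3 kcal/mol lies between the two, inside the margin; with nothing taken off the gap would be 0.9 kcal/mol.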